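Which bonds change in `[CH:3]#[N+:2][O-:5].COC(=O)[C:8](C(F)(F)F)=[O:4]>>COC(=O)[C@:8]1(C(F)(F)F)[O:5][N:2]=[CH:3][O:4]1`, and how does its barrier stand among steps of its kind?

Two bonds have to be made, C3-O4 and O5-C8, each joining one molecule to the other. As drawn, from left to right, this step is a 1,3-dipolar cycloaddition of a nitrile oxide to a carbonyl group.

One molecule, `[CH:3]#[N+:2][O-:5]`, is the nitrile oxide: C3 carries one hydrogen and a triple bond to N2, and N2, with a formal positive charge, is bonded to O5, which has a formal negative charge. The other, `COC(=O)[C:8](C(F)(F)F)=[O:4]`, supplies the carbonyl group: O4 is double-bonded to C8, and C8 carries a trifluoromethyl group and a methyl ester group.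

As the new bonds form, C3-N2 goes from a triple to a double bond, and O4-C8 drops to a single bond. The product, `COC(=O)[C@:8]1(C(F)(F)F)[O:5][N:2]=[CH:3][O:4]1`, has a new five-membered ring made of C8, O5, N2, C3 and O4, and it carries no formal charges. C8 now bears O4 and O5 beside its trifluoromethyl and ester groups, and C3 bears O4, its hydrogen and a double bond to N2.

Counted from the separated molecules: electronic energies, gas phase, geometries from B3LYP-D3(BJ)/def2-SVP throughout. +2.9 kcal/mol: by so much this step's barrier moves from B3LYP-D3(BJ)/def2-SVP, 6.3 kcal/mol, to B3LYP-D3(BJ)/def2-TZVP, 9.2 kcal/mol. For that change the class's median is +2.7 kcal/mol over 69 steps computed alike; eight of ten lie between +1.6 kcal/mol and +3.6 kcal/mol; this step lies inside that span. To estimate the barrier at B3LYP-D3(BJ)/def2-TZVP of a next step computed alike, take its barrier at B3LYP-D3(BJ)/def2-SVP, add the median of the class and keep 1.1 kcal/mol as allowance; eight of ten or more of the counted steps lay inside. If nothing is added, this step's barrier at B3LYP-D3(BJ)/def2-SVP is 2.9 kcal/mol off the one at B3LYP-D3(BJ)/def2-TZVP; the class's median added gives a sum of 9.0 kcal/mol, 0.2 kcal/mol away: within the allowance. This step is itself among the 69 steps counted.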